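`N#C[C:6]#[N+:8][O-:9].CO/[CH:1]=[CH:5]/C=O`

Let us begin with the bonds, class. Two new bonds have to be made: C6-C5 forms and O9-C1 forms. Nothing is broken outright. Write the two molecules side by side: `N#C[C:6]#[N+:8][O-:9]` and `CO/[CH:1]=[CH:5]/C=O`. In the one, C6 carries a cyano group and is drawn with a triple bond to N8, which bears the positive formal charge, and O9 bears the negative one. In the other, C1 carries a methoxy group and C5 carries the aldehyde group, with a double bond between them.

What does the product look like? It is `CO[C@@H:1]1[O:9][N:8]=[C:6](C#N)[C@H:5]1C=O`. Follow the labels round: C1, O9, N8, C6, C5 and back to C1, so the drawn product holds a ring of five atoms. Along the way C6-N8 drops to a double bond and C5-C1 drops to a single bond. At the saddle point the reacting atoms likewise form a ring of five atoms, and the aldehyde carbonyl group is s-cis to the reacting C5-C1 double bond.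

Where do the geometries come from? The saddle point and the minima on both sides were optimised at B3LYP-D3(BJ)/def2-SVP, and every other level is a single point on those geometries. You now have two open questions. How high is the barrier at the geometry's own level? And what number does each of the other levels put in its place?

One convention before any energy: what follows is electronic energy at B3LYP-D3(BJ)/def2-SVP in the gas phase wherever nothing else is named, with each barrier counted from the separated molecules. For the step as optimised, the calculation finds a 9.4 kcal/mol barrier in electronic energy above the separated molecules at B3LYP-D3(BJ)/def2-SVP in the gas phase. What does the dispersion term do here? Here, at B3LYP-D3(BJ)/def2-SVP, in electronic energy, the D3(BJ) dispersion term lowers the barrier, counted from the separated molecules, by 6.2 kcal/mol. Now take the other levels by name, one after another: on the geometries optimised at B3LYP-D3(BJ)/def2-SVP, the saddle point's and those of the minima on both sides, the barrier in electronic energy above the separated molecules in the gas phase comes to 9.4 kcal/mol at B3LYP-D3(BJ)/def2-SVP, 13.8 kcal/mol at B3LYP/6-31G(d), 15.6 kcal/mol at B3LYP/def2-SVP, 12.0 kcal/mol at B3LYP-D3(BJ)/def2-TZVP, 14.5 kcal/mol at M06-2X/6-311+G(d,p) and 13.4 kcal/mol at ωB97M-V/def2-TZVP.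

What about the reaction energy? The geometry's own level yields a reaction energy of -35.8 kcal/mol in electronic energy between the separate, relaxed molecules of the two sides at B3LYP-D3(BJ)/def2-SVP in the gas phase. With the triple-zeta basis you get a reaction energy of -32.0 kcal/mol in electronic energy between the separate, relaxed molecules of the two sides at B3LYP-D3(BJ)/def2-TZVP//B3LYP-D3(BJ)/def2-SVP in the gas phase.

Finally the shifts against the geometry's own level, in the same order. To start, going from B3LYP-D3(BJ)/def2-SVP to B3LYP/6-31G(d)//B3LYP-D3(BJ)/def2-SVP, in electronic energy in the gas phase, raises the barrier, counted from the separated molecules, by 4.4 kcal/mol. Next, going from B3LYP-D3(BJ)/def2-SVP to B3LYP-D3(BJ)/def2-TZVP//B3LYP-D3(BJ)/def2-SVP, in electronic energy in the gas phase, raises the barrier, counted from the separated molecules, by 2.6 kcal/mol. Then, going from B3LYP-D3(BJ)/def2-SVP to M06-2X/6-311+G(d,p)//B3LYP-D3(BJ)/def2-SVP, in electronic energy in the gas phase, raises the barrier, counted from the separated molecules, by 5.1 kcal/mol. And to close, going from B3LYP-D3(BJ)/def2-SVP to ωB97M-V/def2-TZVP//B3LYP-D3(BJ)/def2-SVP, in electronic energy in the gas phase, raises the barrier, counted from the separated molecules, by 4.0 kcal/mol. Outside that comparison, ωB97M-V/def2-TZVP, which benchmarks usually find more accurate, gives this step a reaction energy of -47.1 kcal/mol on the same geometries.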